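`CC[C:6]#[N+:2][N-:8]C.FC[C:7]#[CH:5]`

The question is what the exchange of an ethyl group for a trifluoromethyl group on C6 does to the ring closure between the reactant `CCC#[N+][N-]C` and the alkyne `C#CCF`. As drawn, the ethyl member is `CC[C:6]#[N+:2][N-:8]C.FC[C:7]#[CH:5]>>CC[c:6]1[n:2][n:8](C)[cH:5][c:7]1CF` and the trifluoromethyl member is `C[N-:8][N+:2]#[C:6]C(F)(F)F.FC[C:7]#[CH:5]>>C[n:8]1[n:2][c:6](C(F)(F)F)[c:7](CF)[cH:5]1`.

The varied group sits directly on C6, an atom that gains a bond: C6-C7 forms, and N8-C5 forms in the same step. The reactant is a chain of C6, N2 and N8, with a methyl group on N8 at the other end of that chain. In the alkyne, C7 carries the fluoromethyl group and C5 carries a hydrogen. C7 and C5 are joined by the triple bond of the alkyne, and they stand next to each other in the product, a ring of five atoms. Apart from the group on C6, the two members are the same.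

From the structures, the forecaster reasoned that the trifluoromethyl group would pull electrons from C6 and lower both frontier orbitals of the reactant. That should weaken the interaction between the filled orbital of the reactant and the empty orbital of the alkyne. The forecaster thought the group would also make C6 more electrophilic and the bending of the linear reactant easier. It reasoned that the ethyl group would bring no electronic benefit. The forecaster concluded that this activation and easier bending would outweigh the orbital mismatch, and that the trifluoromethyl member would have the lower barrier by a clear gap.

The setting, unless another is named: electronic energy, ωB97M-V/def2-TZVP//B3LYP-D3(BJ)/def2-SVP, the gas phase, with a barrier measured from the separated molecules. On the order of the two barriers: the blind forecast that the trifluoromethyl member would have the lower barrier does not hold: the barrier in electronic energy above the separated molecules at ωB97M-V/def2-TZVP//B3LYP-D3(BJ)/def2-SVP in the gas phase for the ethyl member, 5.0 kcal/mol, is lower than that for the trifluoromethyl member, 6.5 kcal/mol. The blind forecast of 3.0 kcal/mol for the gap by which the trifluoromethyl member would lie below the other, both barriers taken in electronic energy above the separated molecules at ωB97M-V/def2-TZVP//B3LYP-D3(BJ)/def2-SVP in the gas phase, came out 4.5 kcal/mol too large. For the exchange at C6, the barrier in electronic energy above the separated molecules at ωB97M-V/def2-TZVP//B3LYP-D3(BJ)/def2-SVP in the gas phase of the ethyl member lies 1.5 kcal/mol below that of the trifluoromethyl member.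

Now the transition states, where the reacting atoms of each member form a ring of five atoms. The group stands on C6. The bond to ask about next is C6-C7. C6-C7 at the transition state of the ethyl member, 2.43 Å, is longer than that bond at the transition state of the trifluoromethyl member, 2.38 Å. Then comes the other new bond, N8-C5, at the opposite end of the ring. N8-C5 at the transition state of the trifluoromethyl member, 2.40 Å, is longer than that bond at the transition state of the ethyl member, 2.34 Å.

For the progress of each bond, bond orders are Wiberg bond orders in the IAO basis, at B3LYP-D3(BJ)/def2-SVP. Taking the ethyl member, N8-C5 and C6-C7 are about equally far along at the transition state of the ethyl member. Turning to the other member, at the transition state of the trifluoromethyl member, C6-C7 and N8-C5 are about equally far along. The two members are about the same in the share of its change in bond order that C6-C7 has made and the share of its change in bond order that N8-C5 has made, all at the transition state. As for the place of the saddle point on the path, the transition state is early in both members.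

The step ends at the product ring. The reaction energy in electronic energy between the separate, relaxed molecules of the two sides at ωB97M-V/def2-TZVP//B3LYP-D3(BJ)/def2-SVP in the gas phase for the ethyl member, -116.1 kcal/mol, is higher than that for the trifluoromethyl member, -119.4 kcal/mol. Taken at the geometry's own level, the barrier in electronic energy above the separated molecules at B3LYP-D3(BJ)/def2-SVP in the gas phase for the trifluoromethyl member, 1.9 kcal/mol, and that for the ethyl member, 1.9 kcal/mol, are about the same.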